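The question is which bonds change, and between which named atoms, in the step `CC(C)C[CH2:3][CH2:5][N+:8](C)(C)[O-:4]>>CC(C)C[CH:3]=[CH2:5].C[N:8](C)[OH:4]`. As drawn, from left to right, this step is a Cope elimination. The bond H3-O4 has to be made, and the bonds H3-C3 and C5-N8 have to be broken. The reactant `CC(C)C[CH2:3][CH2:5][N+:8](C)(C)[O-:4]` is an amine oxide: N8 carries a formal positive charge and two methyl groups, and it is bonded to C5 and to O4, which carries a formal negative charge. C5 is a methylene carbon joined to C3, and C3 is a second methylene carbon that bears H3 and an isobutyl group. H3 passes from C3 to O4, and C5 parts from N8. With those changes C3-C5 rises to a double bond, which gives the alkene `[CH2:5]=[CH:3]CC(C)C`, with its methylene end at C5. The other product is the neutral hydroxylamine `C[N:8](C)[OH:4]`, with an oxygen-hydrogen group on N8, and the formal charges of N8 and O4 are gone from it. The barriers told here are electronic energies, all at B3LYP-D3(BJ)/def2-SVP; the structures are the gas-phase ones throughout, and a solvent model is laid on them in single-point calculations; the zero of every barrier is the reactant at its lowest located minimum. This step's barrier stands at 25.2 kcal/mol in a conductor-like polarizable continuum model of acetonitrile and at 23.7 kcal/mol in the SMD (solvation model based on density) continuum model of acetonitrile; the shift with the change of model is -1.5 kcal/mol. Among the steps counted for the class, 64 in all, the barrier shifts by a median of -1.2 kcal/mol, in eight of ten steps by -1.6 kcal/mol to -0.8 kcal/mol; this step belongs to those counted and lies within that span. Turning to a further step of this class, the barrier in the SMD model of acetonitrile is estimated as the one in the conductor-like model of acetonitrile less 1.2 kcal/mol, the margin being 0.4 kcal/mol, the farthest that the span runs from its median; the margin is on the shift alone, not on how true either model is. For the step at hand, 25.2 kcal/mol less 1.2 kcal/mol gives 24.0 kcal/mol; the calculation in the SMD model of acetonitrile gives 23.7 kcal/mol; the two lie 0.3 kcal/mol apart, inside the margin; had nothing been taken off, 1.5 kcal/mol would lie between the two. On the same geometries the more reliable ωB97M-V/def2-TZVP puts this step's gas-phase barrier 9.9 kcal/mol higher than B3LYP-D3(BJ)/def2-SVP does.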